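Reading the groups off the drawing of `[H]/N=[CH:8]\[C:5](O)=[C:4](\C)[O:2]C>>[H]/N=[CH:8]\[O:2]C.C[C:4]#[C:5]O`: C8 is an imine carbon with one hydrogen, C5 next to it carries a hydroxyl group, C4 carries a methyl group, and O2 is the oxygen of a methoxy group on C4. Sorted by what happens to the bonds, this step stands with steps that start from one molecule, from a public data set, recomputed alike, in which likewise a carbon-oxygen bond forms, a carbon-carbon bond breaks, a carbon-oxygen bond breaks and a carbon-carbon double bond becomes a triple bond. The class takes in which changing bonds share an atom and leaves out all else in a structure; in size the members go up to 10 non-hydrogen atoms. The reactant `[H]/N=[CH:8]\[C:5](O)=[C:4](\C)[O:2]C` is an open chain, one molecule with no ring as drawn. C5 and C4 share the carbon-carbon double bond, and neither bears a hydrogen. C8 is tied to C5 by a single bond and to the imine nitrogen by a double bond, and that nitrogen carries one hydrogen. O2 and C8 share no bond in the reactant; the path between them runs through C4 and C5. Now the changes: C8-O2 forms, while C5-C8 and C4-O2 break, and C5-C4 rises to a triple bond, all in the same step. At the saddle point the reacting atoms C8, C5, C4 and O2 form a ring of four atoms. Two molecules come out: `[H]/N=[CH:8]\[O:2]C`, with the methoxy group now on C8, and `C[C:4]#[C:5]O`, whose triple bond has the methyl group on C4 and the hydroxyl group on C5. Gas phase, electronic energies, barriers from the minimum at the reactant end of the path; the geometries come from B3LYP-D3(BJ)/def2-SVP. From M06-2X/def2-TZVP to ωB97M-V/def2-TZVP this step's barrier goes from 92.6 kcal/mol to 89.7 kcal/mol: by -2.9 kcal/mol. Over 87 steps of the class, computed alike, that change has a median of -2.3 kcal/mol; its middle eight tenths run from -3.5 kcal/mol to -1.5 kcal/mol: this step lies inside that span. Take the barrier at M06-2X/def2-TZVP of a next step computed alike and add the median of its class; the barrier at ωB97M-V/def2-TZVP should lie within 1.2 kcal/mol of that: the sum lay that near in eight of ten or more of the steps counted. This step's own barriers, 92.6 kcal/mol at M06-2X/def2-TZVP and 89.7 kcal/mol at ωB97M-V/def2-TZVP, differ by 2.9 kcal/mol; with the median added the sum reads 90.3 kcal/mol and misses by 0.6 kcal/mol: within the allowance. This step belongs to the 87 steps counted.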